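`C1CC12[CH:9]=[CH:4][CH:3]=[CH:7]2.Fc1cc(F)cc([CH:6]=[O:2])c1`

The bonds I have to make are C9-C6 and C7-O2, and the drawing that fixes them is `C1CC12[CH:9]=[CH:4][CH:3]=[CH:7]2.Fc1cc(F)cc([CH:6]=[O:2])c1>>Fc1cc(F)cc([C@@H:6]2[C@@H:9]3C4(CC4)[C@@H:7]([CH:3]=[CH:4]3)[O:2]2)c1`. Two bonds form. C6-O2 drops to a single bond. C9-C4 drops to a single bond, C3-C7 drops to a single bond, and C4-C3 rises to a double bond.

Now I read the partners. `[CH:4]1=[CH:9]C2([CH:7]=[CH:3]1)CC2` is a five-membered ring with two double bonds. Its remaining ring carbon stands between C9 and C7, and that carbon also belongs to a cyclopropane ring. `[O:2]=[CH:6]c1cc(F)cc(F)c1` carries the aldehyde carbon C6 on a benzene ring with two fluorines. In the product, C6 and O2 bridge C9 and C7. The step drawn here, read from left to right, is a hetero-Diels-Alder reaction of a diene with a heterodienophile. At the saddle point, the reacting atoms form a ring of six atoms, and the shape is exo.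

Next I pin down the geometry. The saddle point and the minima on both sides were optimised at B3LYP-D3(BJ)/def2-SVP. Every other level is a single point on those geometries. That leaves me with two questions. What does going from the geometry's own level to each other level do to the barrier? How high is the barrier at each level? I will take the shifts, then the barriers. What follows is electronic energy at B3LYP-D3(BJ)/def2-SVP in the gas phase, with each barrier counted from the separated molecules, wherever nothing else is named.

I start with M06-2X/def2-TZVP. Set against B3LYP-D3(BJ)/def2-SVP, M06-2X/def2-TZVP//B3LYP-D3(BJ)/def2-SVP raises the barrier, counted from the separated molecules, by 4.2 kcal/mol; both barriers are in electronic energy in the gas phase.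

Then I turn to PBE0-D3(BJ)/def2-TZVP. Set against B3LYP-D3(BJ)/def2-SVP, PBE0-D3(BJ)/def2-TZVP//B3LYP-D3(BJ)/def2-SVP moves the barrier, counted from the separated molecules, by 0.4 kcal/mol: the two values count as about the same; both barriers are in electronic energy in the gas phase.

I finish the shifts with ωB97M-V/def2-TZVP. Set against B3LYP-D3(BJ)/def2-SVP, ωB97M-V/def2-TZVP//B3LYP-D3(BJ)/def2-SVP raises the barrier, counted from the separated molecules, by 2.6 kcal/mol; both barriers are in electronic energy in the gas phase.

Now I want the barriers themselves, in the same order. On the geometries optimised at B3LYP-D3(BJ)/def2-SVP, the saddle point's and those of the minima on both sides, the barrier in electronic energy above the separated molecules in the gas phase comes to 19.4 kcal/mol at B3LYP-D3(BJ)/def2-SVP, 23.6 kcal/mol at M06-2X/def2-TZVP, 19.0 kcal/mol at PBE0-D3(BJ)/def2-TZVP and 22.0 kcal/mol at ωB97M-V/def2-TZVP.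

That leaves the far end of the path. Where does the product lie relative to the two starting molecules? The calculation gives a reaction energy that comes to -3.4 kcal/mol in electronic energy between the separate, relaxed molecules of the two sides at B3LYP-D3(BJ)/def2-SVP in the gas phase. Next comes a reaction energy that comes to -4.8 kcal/mol in electronic energy between the separate, relaxed molecules of the two sides at M06-2X/def2-TZVP//B3LYP-D3(BJ)/def2-SVP in the gas phase. I write down a reaction energy that comes to -7.5 kcal/mol in electronic energy between the separate, relaxed molecules of the two sides at PBE0-D3(BJ)/def2-TZVP//B3LYP-D3(BJ)/def2-SVP in the gas phase. The last entry is a reaction energy that comes to -7.3 kcal/mol in electronic energy between the separate, relaxed molecules of the two sides at ωB97M-V/def2-TZVP//B3LYP-D3(BJ)/def2-SVP in the gas phase.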